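A single glance takes in the drawn step: `C/[C:7](=[N:1]\c1ccc(Br)cc1)[O:9][c:3]1ccccc1>>C[C:7]([N:1](c1ccc(Br)cc1)[c:3]1ccccc1)=[O:9]`. The step drawn here, read from left to right, is a Chapman rearrangement. In the reactant, O9 links C7 to a phenyl ring, N1 carries a para-bromophenyl ring, and C7 carries a methyl group. In the product, N1 carries both aromatic rings and C7 belongs to an amide. One bond forms, C3-N1, and one breaks, C3-O9, and both belong to the ipso carbon C3 of the phenyl ring. In the drawing, O9-C7 rises to a double bond and C7-N1 drops to a single bond.

The forecaster reasoned that the lone pair of N1 would attack C3 as O9 departed to become a carbonyl oxygen. It reasoned that a plain phenyl ring would have no electron-withdrawing group to carry negative charge at C3. The forecaster concluded that this attack would be poorly assisted. The para-bromophenyl group was thought to lower the nucleophilicity of N1 and add to the cost. The forecaster argued that the lone pair would reach C3 at a poor angle of approach. Against these costs, the amide carbonyl of the product should supply a large driving force. The forecaster assumed a migration with no intermediate, and it weighed costs and driving force into one expected barrier. The forecaster pictured C3 roughly midway between the two heteroatoms at the transition state. It expected C3-N1 to be a little longer than C3-O9 because the ring would still lean toward the oxygen it came from. A strong release of energy set against a symmetric shift led the forecaster to expect a central transition state.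

The calculation now takes up these points in turn. What follows is electronic energy at ωB97M-V/def2-TZVP on geometries from B3LYP-D3(BJ)/def2-SVP in the gas phase wherever nothing else is named, with each barrier counted from the reactant at its lowest located minimum. The climb comes out as a barrier of 43.6 kcal/mol in electronic energy above the reactant at its lowest located minimum at ωB97M-V/def2-TZVP//B3LYP-D3(BJ)/def2-SVP in the gas phase. The blind forecast of 39.0 kcal/mol for the barrier in electronic energy above the reactant at its lowest located minimum at ωB97M-V/def2-TZVP//B3LYP-D3(BJ)/def2-SVP in the gas phase lies 4.6 kcal/mol under the calculated value. For the step as a whole, the computed result is a reaction energy in electronic energy between the separate, relaxed molecules of the two sides at ωB97M-V/def2-TZVP//B3LYP-D3(BJ)/def2-SVP in the gas phase that comes to -14.6 kcal/mol.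

Geometry comes next. The bond that breaks starts from a C3-O9 distance of 1.39 Å at the reactant end of the path. The saddle point of the path has a C3-O9 distance of 1.76 Å at the transition state. The forecast of 1.95 Å for C3-O9 is 0.19 Å longer than the calculated value. For the bond that forms, the optimised structure has a C3-N1 distance of 1.86 Å. The forecast of 2.05 Å for C3-N1 is 0.19 Å longer than the calculated value. This bond arrives at a C3-N1 distance of 1.43 Å at the product end of the path.

Bond orders and charges give a second view of the same structures. Bond orders are Wiberg bond orders in the IAO basis and charges are IAO charges, at B3LYP-D3(BJ)/def2-SVP. The two bonds at the migrating carbon appear as C3-N1 with a bond order of 0.49 at the transition state and C3-O9 with a bond order of 0.53. Around C7, the same point has O9-C7 with a bond order of 1.32 and C7-N1 with a bond order of 1.48. The oxygen atom carries a charge of -0.31 e on O9 at the reactant end of the path and a charge of -0.39 e on O9 at the transition state. The nitrogen atom carries a charge of -0.32 e on N1 at the reactant end of the path and a charge of -0.23 e on N1 at the transition state. Along the path the bonds change in one stage. C3-N1 has covered 47% of the way to its product bond order at the transition state, and C3-O9 has covered 46% of the way to its product bond order. On average the two forming and breaking bonds stand at 46% of their change in bond order. On the position of the saddle point along the path: the blind forecast that the transition state would be central holds: this is a central transition state.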